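How high is the climb when this diene and this aldehyde close a ring, and how close did a blind forecast come?

It helps to begin with what the forecaster could see and what it could not. It had the two structures, the bonds that change, the level, the medium and the question itself. It had no number of the calculation, so everything it offered came from reading the molecules alone.

Here is the step as drawn, with labels on the reacting atoms: `FC(F)(F)/[CH:4]=[CH:2]/[CH:6]=[CH2:3].CN(C)C(=O)C[CH:1]=[O:9]>>CN(C)C(=O)C[C@H:1]1[CH2:3][CH:6]=[CH:2][C@@H:4](C(F)(F)F)[O:9]1`.

As drawn, from left to right, this step is a hetero-Diels-Alder reaction of a diene with a heterodienophile.

Partner A is `[CH2:3]=[CH:6]/[CH:2]=[CH:4]/C(F)(F)F`, which bears C2, C3, C4 and C6, and partner B is `CN(C)C(=O)C[CH:1]=[O:9]`, which bears C1 and O9.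

Read the labels slowly. C3 is the methylene end of the diene, and C4 is the other end, which carries the trifluoromethyl group. C1 is the aldehyde carbon, joined to the side chain with the dimethylamide group, and O9 is its oxygen. Two bonds form, C3-C1 and C4-O9, and a six-membered ring closes with the oxygen inside it. In that ring C6-C2 rises to a double bond. C3-C6 drops to a single bond, C2-C4 drops to a single bond, and C1-O9 drops to a single bond as well.

Now follow the forecaster's thinking. It reasoned that the trifluoromethyl group would deactivate the diene. It judged the aldehyde an ordinary, unactivated carbonyl and a poor partner with no acid to help it. It concluded that the carbonyl should resist the ring closure. It expected the trifluoromethyl group on C4 to raise the barrier further by making that end less nucleophilic toward oxygen. The forecaster reasoned that the unsubstituted end C3 should be the most nucleophilic diene carbon. It expected C3 to attack the electrophilic carbonyl carbon C1 and expected C3-C1 to be the shorter contact at the saddle point. The forecaster expected C4-O9 to be much longer, since C4 carries the trifluoromethyl group. With one bond advanced and the other still open, the transition state should sit roughly midway between reactants and product.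

Now the calculation, one item at a time. Here the level is ωB97M-V/def2-TZVP//B3LYP-D3(BJ)/def2-SVP in the gas phase, energies are told in electronic energy and a barrier is measured from the separated molecules, save where something else is named. Start at the saddle point itself, which has a single imaginary frequency of 573i cm-1. Its reacting atoms form a ring of six atoms, in an endo arrangement. The path runs in one stage.

Take the carbon-carbon contact, where the optimised structure has a C3-C1 distance of 1.98 Å at the transition state. The forecast of 2.10 Å for C3-C1 was 0.12 Å too long, which counts as a hit. That bond ends at a C3-C1 distance of 1.54 Å at the product end of the path.

Turn to the oxygen side, where the structure has a C4-O9 distance of 2.07 Å at the transition state. The forecast of 2.50 Å for C4-O9 was 0.43 Å too long. That bond ends at a C4-O9 distance of 1.41 Å at the product end of the path.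

Bond orders are Wiberg bond orders in the IAO basis and charges are IAO charges, at B3LYP-D3(BJ)/def2-SVP. With that settled, how far have the bonds come at the saddle point? The two new bonds show C3-C1 with a bond order of 0.51 at the transition state and C4-O9 with a bond order of 0.33. The middle bond of the old diene chain appears as C6-C2 with a bond order of 1.40. Its outer bonds appear as C3-C6 with a bond order of 1.39 and C2-C4 with a bond order of 1.48, and the carbonyl bond shows C1-O9 with a bond order of 1.41. C3-C1 makes up 78% of the stretching of the two forming bonds in the imaginary mode, and C4-O9 makes up 22% of the stretching of the two forming bonds in the imaginary mode. C3-C1 has made 51% of its change in bond order at the transition state, and C4-O9 has made 34% of its change in bond order. The two forming bonds have made 42% of their change in bond order on average. The blind forecast that the transition state would be central holds: the saddle point is central.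

What about the charges on the carbonyl atoms? C1 goes from a charge of 0.27 e on C1 at the reactant end of the path to a charge of 0.17 e on C1 at the transition state. O9 goes from a charge of -0.39 e on O9 at the reactant end of the path to a charge of -0.47 e on O9 at the transition state.

Next, what does it take to bend the two molecules into that shape? The electronic distortion energy of partner B at B3LYP-D3(BJ)/def2-SVP in the gas phase, 17.5 kcal/mol, is smaller than that of partner A, 27.6 kcal/mol. Set against both costs is an electronic interaction energy of -29.2 kcal/mol between the two distorted partners at the transition state at B3LYP-D3(BJ)/def2-SVP in the gas phase. The frontier orbitals come next. The gap from the HOMO of partner A to the LUMO of partner B at B3LYP-D3(BJ)/def2-SVP, 6.1 eV, is larger than the gap from the HOMO of partner B to the LUMO of partner A at B3LYP-D3(BJ)/def2-SVP, 4.9 eV. For the step as a whole, the calculation arrives at a reaction energy of -29.5 kcal/mol in electronic energy between the separate, relaxed molecules of the two sides at ωB97M-V/def2-TZVP//B3LYP-D3(BJ)/def2-SVP in the gas phase.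

Last comes the height of the climb itself. The barrier in electronic energy above the separated molecules in the gas phase, always with the saddle point and the minima on both sides as optimised at B3LYP-D3(BJ)/def2-SVP, comes to 15.9 kcal/mol at B3LYP-D3(BJ)/def2-SVP, 18.3 kcal/mol at M06-2X/6-31G(d), 14.4 kcal/mol at PBE0-D3(BJ)/def2-SVP, 20.0 kcal/mol at PBE0-D3(BJ)/def2-TZVP and 23.5 kcal/mol at ωB97M-V/def2-TZVP. The blind forecast of 27.0 kcal/mol for the barrier in electronic energy above the separated molecules at ωB97M-V/def2-TZVP//B3LYP-D3(BJ)/def2-SVP in the gas phase was 3.5 kcal/mol too high.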